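Notes on this fork, for later. Start with what is drawn. The diazo molecule is `CC(=O)[CH:8]=[N+:7]=[N-:9]`. C8 carries an acetyl group and one hydrogen and is double-bonded to N7, which bears the formal plus charge; N9 at the end of the chain bears the formal minus charge. The alkyne is `C[C:6]#[C:1]C1CCCC1`. Its triple bond joins C6, which carries a methyl group, to C1, which carries a cyclopentyl ring.

The chain C8, N7, N9 adds across the two alkyne carbons, and a ring of five atoms closes. Two bonds form on each path, and there are two ways to pair up the ends. Path 1 is `CC(=O)[CH:8]=[N+:7]=[N-:9].C[C:6]#[C:1]C1CCCC1>>CC(=O)[C@@H:8]1[N:7]=[N:9][C:1](C2CCCC2)=[C:6]1C`: C8-C6 forms and N9-C1 forms. This puts the methyl group on the ring carbon next to C8 and the cyclopentyl ring on the ring carbon next to N9. Path 2 is `CC(=O)[CH:8]=[N+:7]=[N-:9].C[C:6]#[C:1]C1CCCC1>>CC(=O)[C@H:8]1[N:7]=[N:9][C:6](C)=[C:1]1C1CCCC1`: C8-C1 forms and N9-C6 forms, and the two groups trade places. The products are `CC(=O)[C@@H:8]1[N:7]=[N:9][C:1](C2CCCC2)=[C:6]1C` and `CC(=O)[C@H:8]1[N:7]=[N:9][C:6](C)=[C:1]1C1CCCC1`. In each of them C8 keeps its acetyl group and its hydrogen and has become a ring carbon. C8-N7 drops to a single bond and C1-C6 drops from a triple to a double bond on both paths, and the drawing has a double bond between N7 and N9 in each ring.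

The forecaster reasoned that the two alkyl groups were electronically close and that the room around the forming carbon-carbon bond would weigh the most. It thought that N9 would be slender enough to sit beside the cyclopentyl ring with ease, and that the acetyl-bearing C8 would press against that ring on path 2. The forecaster reasoned that a secondary alkyl group would donate more strongly than a methyl group, and that the occupied orbital of the alkyne would have its larger lobe on C6. It expected that the empty orbital of the diazo molecule would be largest on C8, and that a bond from C8 to C6 would join the two larger lobes. The forecaster expected that path 1 would have the lower barrier.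

The level is ωB97M-V/def2-TZVP//B3LYP-D3(BJ)/def2-SVP in the gas phase, the energies are given in electronic energy and a barrier is counted from the separated molecules, unless something else is named. On the two barriers, the blind forecast that path 1 would have the lower barrier does not hold: the barrier in electronic energy above the separated molecules at ωB97M-V/def2-TZVP//B3LYP-D3(BJ)/def2-SVP in the gas phase on path 1, 19.7 kcal/mol, and that on path 2, 19.2 kcal/mol, are about the same.

Now the two saddle points, one at a time. Bond orders are Wiberg bond orders in the IAO basis, at B3LYP-D3(BJ)/def2-SVP. Path 1 reaches its transition state with lengths of 2.28 Å for C8-C6 and 2.20 Å for N9-C1 at the transition state of path 1. C8-C6 stands at 29% of its change in bond order, and N9-C1 stands at 28% of its change in bond order. Reading those two side by side, at the transition state of path 1, C8-C6 and N9-C1 are about equally far along.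

Path 2 comes to its own transition state with lengths of 2.29 Å for C8-C1 and 2.20 Å for N9-C6 at the transition state of path 2. C8-C1 stands at 29% of its change in bond order, and N9-C6 stands at 27% of its change in bond order.

The shape is shared. At each transition state the reacting atoms form a ring of five atoms, and each is s-trans: the oxygen of the carbonyl group on C8 lies on the side of its bond to C8 away from the double bond C8-N7. For the position along the reaction coordinate, the transition state is early in both paths.

Next, the far end of each path, the two rings as drawn above. The reaction energy in electronic energy between the separate, relaxed molecules of the two sides at ωB97M-V/def2-TZVP//B3LYP-D3(BJ)/def2-SVP in the gas phase on path 1, -49.9 kcal/mol, and that on path 2, -50.0 kcal/mol, are about the same.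

Back to the barriers, set against each other directly: the barrier in electronic energy above the separated molecules at ωB97M-V/def2-TZVP//B3LYP-D3(BJ)/def2-SVP in the gas phase of path 2 and that of path 1 lie 0.5 kcal/mol apart, which counts as about the same. For the fork as a whole, path 2 and path 1 lie too close to name a winner.

One last comparison of the two barriers: the barrier in electronic energy above the separated molecules at B3LYP-D3(BJ)/def2-SVP in the gas phase on path 1, 15.6 kcal/mol, and that on path 2, 14.6 kcal/mol, are about the same.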